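`Cl/[CH:9]=[CH:7]/[CH:1]=[CH2:4].COC(=O)[CH:5]=[CH2:6]`

Bonds to make: C4-C5 forms and C9-C6 forms. I keep those two fixed in my mind before anything else.

Now the molecules. The diene is `Cl/[CH:9]=[CH:7]/[CH:1]=[CH2:4]`. It carries chlorine on C9, and its other end is the methylene C4. The partner is `COC(=O)[CH:5]=[CH2:6]`. The ester group stands on C5, and C6 is its methylene end. The methylene end of the diene meets the carbon with the ester. The chlorinated end meets the methylene end of the acrylate.

What else has to change? C4-C1 drops to a single bond. C7-C9 drops to a single bond. C5-C6 drops to a single bond. C1-C7 rises to a double bond. That gives `COC(=O)[C@H:5]1[CH2:4][CH:1]=[CH:7][C@@H:9](Cl)[CH2:6]1`, a cyclohexene as drawn, with chlorine on the carbon next to the double bond.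

At the saddle point the reacting atoms form a ring of six atoms. The diene is s-cis there, and the approach is endo. I take that as the shape and go on.

Now I need an energy, and I need to say how I count. Here the level is B3LYP-D3(BJ)/def2-SVP in the gas phase and the energies are given in electronic energy, unless something else is named; a barrier is counted from the separated molecules. The saddle point and the minima on both sides were optimised there. Every other level is a single point on those structures.

How high is the barrier? How does the number differ when another level is put on the same structures? I ask that level by level, one functional after another, with the two basis sets in turn.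

I begin with the shifts. With the geometry's own functional kept, set against B3LYP-D3(BJ)/def2-SVP, B3LYP-D3(BJ)/def2-TZVP//B3LYP-D3(BJ)/def2-SVP raises the barrier, counted from the separated molecules, by 4.1 kcal/mol, both in electronic energy in the gas phase. Next functional: set against B3LYP-D3(BJ)/def2-SVP, PBE0-D3(BJ)/def2-SVP//B3LYP-D3(BJ)/def2-SVP lowers the barrier, counted from the separated molecules, by 1.7 kcal/mol, both in electronic energy in the gas phase. On to its second basis set, where set against B3LYP-D3(BJ)/def2-SVP, PBE0-D3(BJ)/def2-TZVP//B3LYP-D3(BJ)/def2-SVP raises the barrier, counted from the separated molecules, by 1.4 kcal/mol, both in electronic energy in the gas phase. Third functional: set against B3LYP-D3(BJ)/def2-SVP, ωB97X-D/def2-SVP//B3LYP-D3(BJ)/def2-SVP raises the barrier, counted from the separated molecules, by 4.5 kcal/mol, both in electronic energy in the gas phase. And to close the list, set against B3LYP-D3(BJ)/def2-SVP, ωB97X-D/def2-TZVP//B3LYP-D3(BJ)/def2-SVP raises the barrier, counted from the separated molecules, by 8.3 kcal/mol, both in electronic energy in the gas phase.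

Now the barriers themselves, in the same order: keeping the structures of the saddle point and of the minima on both sides as B3LYP-D3(BJ)/def2-SVP gave them, the barrier in electronic energy above the separated molecules in the gas phase is 10.7 kcal/mol at B3LYP-D3(BJ)/def2-SVP, 14.8 kcal/mol at B3LYP-D3(BJ)/def2-TZVP, 9.0 kcal/mol at PBE0-D3(BJ)/def2-SVP, 12.1 kcal/mol at PBE0-D3(BJ)/def2-TZVP, 15.1 kcal/mol at ωB97X-D/def2-SVP and 18.9 kcal/mol at ωB97X-D/def2-TZVP.

The reaction energies remain. The optimisation's own level yields a reaction energy of -46.1 kcal/mol in electronic energy between the separate, relaxed molecules of the two sides at B3LYP-D3(BJ)/def2-SVP in the gas phase. Then comes a reaction energy of -38.9 kcal/mol in electronic energy between the separate, relaxed molecules of the two sides at B3LYP-D3(BJ)/def2-TZVP//B3LYP-D3(BJ)/def2-SVP in the gas phase. For the second functional I note a reaction energy of -55.9 kcal/mol in electronic energy between the separate, relaxed molecules of the two sides at PBE0-D3(BJ)/def2-SVP//B3LYP-D3(BJ)/def2-SVP in the gas phase. Its partner entry is a reaction energy of -49.9 kcal/mol in electronic energy between the separate, relaxed molecules of the two sides at PBE0-D3(BJ)/def2-TZVP//B3LYP-D3(BJ)/def2-SVP in the gas phase. For the third functional I write down a reaction energy of -53.3 kcal/mol in electronic energy between the separate, relaxed molecules of the two sides at ωB97X-D/def2-SVP//B3LYP-D3(BJ)/def2-SVP in the gas phase. The final entry is a reaction energy of -46.4 kcal/mol in electronic energy between the separate, relaxed molecules of the two sides at ωB97X-D/def2-TZVP//B3LYP-D3(BJ)/def2-SVP in the gas phase.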